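What could a forecaster see here, and what was hidden? The forecaster was shown the structures, the bonds that change, the level and the medium, and no number of the calculation. The step as drawn is `CC(C)C[n:2]1[n:7][cH:6][n:8][n:3]1>>CC(C)C[N-:2][N+:7]#[CH:6].[N:8]#[N:3]`. The step drawn here, read from left to right, is a loss of dinitrogen from a 2-substituted tetrazole to a nitrile imine.

What can be read off the drawing? The ring has five atoms, four of them nitrogen and one carbon, and an isobutyl group stands on one of the nitrogens. That nitrogen is N2, and its ring neighbours are N3 and N7. C6 lies between N7 and N8, and N3 and N8 are joined to each other. Two bonds break, C6-N8 and N2-N3. N3 and N8 leave as dinitrogen, and N2, N7 and C6 remain as a chain that keeps the isobutyl group on N2. The product as drawn has a formal negative charge on N2 and a formal positive charge on N7.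

What can be reasoned from that alone? The forecaster reasoned that the ring bonds were strong and that the new triple bond of dinitrogen would repay their loss only deep into the climb. That cost should show up in the barrier. The forecaster expected the three-atom product to be an uncomfortable dipole, with negative charge on an alkylated nitrogen and no acceptor to take it up. It inferred that the fragmentation would cost energy overall. The forecaster concluded that the transition state should be late. The forecaster expected C6-N8 to end up longer than N2-N3 at the transition state because carbon-nitrogen single bonds were thought to start longer. It also pictured the dinitrogen end pivoting away from carbon ahead of nitrogen.

Each of these claims needs its own number, and the energies need a convention. Unless something else is named, barriers are counted from the minimum at the reactant end of the path and given in electronic energy with zero-point energy, in the gas phase, at ωB97M-V/def2-TZVP//B3LYP-D3(BJ)/def2-SVP. What is the balance of the step as a whole? The step carries a 20.8 kcal/mol reaction energy between the minima at the two ends of the path, in electronic energy with zero-point energy at ωB97M-V/def2-TZVP//B3LYP-D3(BJ)/def2-SVP in the gas phase. And how high is the climb to the saddle point? The calculation gives a barrier that comes to 49.0 kcal/mol above the minimum at the reactant end of the path, in electronic energy with zero-point energy at ωB97M-V/def2-TZVP//B3LYP-D3(BJ)/def2-SVP in the gas phase. The blind forecast of 48.0 kcal/mol for the barrier in electronic energy with zero-point energy above the minimum at the reactant end of the path at ωB97M-V/def2-TZVP//B3LYP-D3(BJ)/def2-SVP in the gas phase lies 1.0 kcal/mol under the calculated value and counts as a hit.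

Next come the distances, and a stretch can only be judged from its starting point. The optimised ring has a C6-N8 distance of 1.35 Å at the reactant end of the path and an N2-N3 distance of 1.33 Å. At the saddle point the structure has a C6-N8 distance of 1.80 Å at the transition state. The forecast of 2.10 Å for C6-N8 is 0.30 Å longer than the calculated value. The other breaking bond shows an N2-N3 distance of 2.22 Å. The forecast of 1.95 Å for N2-N3 is 0.27 Å shorter than the calculated value.

A distance is one measure of a bond, and a bond order is another. The bond orders are of Wiberg's kind, in the IAO basis and the charges are IAO charges, at B3LYP-D3(BJ)/def2-SVP. The saddle point carries C6-N8 with a bond order of 0.53 at the transition state and N2-N3 with a bond order of 0.30. What of the bonds that stay? There the structure has N3-N8 with a bond order of 2.54, C6-N7 with a bond order of 1.88 and N7-N2 with a bond order of 1.49. In how many stages does all this happen, and in what sequence? The path runs in one stage, and along the path N2-N3 changes before C6-N8. How far has each breaking bond come? C6-N8 stands at 62% of its change in bond order at the transition state, and N2-N3 stands at 77% of its change in bond order. The blind forecast that dinitrogen would pivot away from carbon first, with C6-N8 longer than N2-N3 at the saddle point, does not hold. Over the pair, on average the two breaking bonds stand at 70% of their change in bond order. On the position along the path, the blind forecast that the transition state would be late holds: the saddle point is late.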